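At the transition state, how much has the carbon-chlorine bond at the reacting ring carbon changed?

I write the step down as drawn: `[Cl:1][c:2]1c(OCc2nnc(o2)-c2c(Cl)cccc2)cnn(c1=O)C(C)(C)C.C[S-:5]>>O(c1[c:2](c(=O)n(nc1)C(C)(C)C)[S:5]C)Cc1oc(-c2ccccc2Cl)nn1.[Cl-:1]`. What happens here is an attack by an anion on a halogen-bearing aromatic carbon.

I read the structures. Two bonds change. C2-S5 forms. C2-Cl1 breaks. The substrate has a six-membered ring with two adjacent nitrogen atoms. C2 sits in that ring, between the carbonyl carbon and the carbon that bears the ether oxygen. A tert-butyl group stands on the ring nitrogen beside the carbonyl carbon. The ether arm carries a five-membered ring with two nitrogens and one oxygen, and that ring carries a chlorinated phenyl group. The methanethiolate brings S5, which bears the negative charge.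

Three things are open. What do the two bonds look like at the transition state? Which way does charge go? How high does the barrier lie?

I take the bond to chlorine in the reactant. The calculation finds C2-Cl1 at 1.72 Å at the reactant end of the path. Now the saddle point. The computed structure shows a C2-S5 distance of 2.32 Å and C2-Cl1 at 1.76 Å at the saddle. For sulfur on the product side, I note a C2-S5 distance of 1.77 Å at the path's product end.

Lengths alone are one view, and I want the bonding too. One convention here: GFN2-xTB provided both the charges and the Wiberg bond orders. The saddle point carries a bond order of 0.41 for C2-S5 at the saddle and a bond order of 0.94 for C2-Cl1. That settles my opening question.

Now the charge. The methanethiolate has given up charge at the saddle point, and the substrate has taken up charge at the transition state.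

I turn to the energy: values are gas-phase free energy (low modes after Grimme, at 298 K and 1 atm), counted from the complex of both partners, where nothing else is named. Both geometries and energies were computed with the neural network potential OrbMol v2.

How high is the climb? The computation finds a 15.6 kcal/mol barrier. The path began from a single initial conformer.

And the balance of the whole step? I find a reaction energy of -29.5 kcal/mol from one end of the path to the other, where the products lie together as one complex. The potential approximates ωB97M-V/def2-TZVPD. The energy of the saddle point was lowered by three tenths of a kcal/mol, a correction fitted to DFT on related steps.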